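`CC(C)[C@H:8](C(C)(C)C)[C:2](=O)[N:9]=[N+:6]=[N-:1]>>CC(C)[C@H:8](C(C)(C)C)[N:9]=[C:2]=O.[N:6]#[N:1]`

`CC(=O)OC[C@H:8](C(C)C)[C:2](=O)[N:9]=[N+:6]=[N-:1]>>CC(=O)OC[C@H:8](C(C)C)[N:9]=[C:2]=O.[N:6]#[N:1]`

One class holds both reactions shown: taken from left to right as drawn, either one is a Curtius rearrangement.

One group is swapped between the two structures: the tert-butyl member has a tert-butyl group on C8 where the acetoxymethyl member has an acetoxymethyl group, tied to C8 through its methylene carbon. The left-hand side of each reaction is one molecule, an acyl azide, with the carbonyl carbon C2 on C8 and the azide chain N9, N6, N1 on C2. N9 is the azide nitrogen bonded to C2, N6 the central one with the positive charge, N1 the terminal one with the negative charge. The right-hand side of each is two molecules, an isocyanate and dinitrogen. The isocyanate chain runs C8, N9, C2, then the oxygen on C2; the dinitrogen is N6 and N1. The bond changes are the same in both reactions. C8-N9 forms as a new bond. C8-C2 breaks, and N9-N6 breaks. C2-N9 rises to a double bond, and N6-N1 rises to a triple bond. The swapped group stands directly on C8, an atom whose bonds change, on both sides: on the left-hand side C8 holds it and C2, on the right-hand side it and N9.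

The reaction energies compared are electronic ones, from the single level B3LYP-D3(BJ)/def2-SVP; right-hand side less left-hand side, taken between the separate, relaxed molecules of the two sides: that is either member's reaction energy; structures are not part of the comparison: reactants and products are the gas-phase ones in both media; which member has the lower, that is the more negative, reaction energy is said only for differences above 1.0 kcal/mol.

The tert-butyl member has a reaction energy of -46.1 kcal/mol in the gas phase, the acetoxymethyl member one of -45.2 kcal/mol, 0.9 kcal/mol from each other: no lower member is named.

The tert-butyl member's reaction energy in a conductor-like polarizable continuum model of acetonitrile amounts to -45.9 kcal/mol, the acetoxymethyl member's to -44.8 kcal/mol; the tert-butyl member's reaction energy is the lower of the two, by 1.1 kcal/mol.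

The acetoxymethyl member's reaction energy less the tert-butyl member's equals the energy of an exchange on paper, in which the acetoxymethyl member's reaction runs forwards and the tert-butyl member's backwards.

The tert-butyl member's reaction energy shifts by +0.2 kcal/mol between the gas phase and the conductor-like model of acetonitrile; the acetoxymethyl member's shifts by +0.4 kcal/mol; the difference between the two changes by 0.2 kcal/mol, from +0.9 kcal/mol to +1.1 kcal/mol.

Within the class (297 counted pairs from 203 reactions), a pair's difference changes by a median of 0.4 kcal/mol, against 0.6 kcal/mol for a reaction energy alone, both as sizes; in eight pairs out of ten the change is 0.9 kcal/mol or less; a lower member can be named in the gas phase in 148 pairs: in the conductor-like model of acetonitrile the same member is lower in 124, the other in none, and the call is too close in 24; this pair was itself counted.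

If the pair is a new one of this class, carry the difference in the gas phase over unchanged; eight times out of ten the difference in the conductor-like model of acetonitrile lies within 0.9 kcal/mol of that; the ranking is kept in 124 of 148 ranked pairs; for a single reaction energy the median shift is 0.6 kcal/mol, above the difference's 0.4 kcal/mol yet under two times that; the accuracy of the continuum model is not what these counts test.

This pair's own difference changes by 0.2 kcal/mol between the two settings, within the rule's 0.9 kcal/mol; the call is too close in the gas phase; in the conductor-like model of acetonitrile the lower reaction energy belongs to the tert-butyl member.

How often such an estimate holds was counted on some computed cases of the class; for further cases it may hold less often.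

For steps of this kind the more reliable ωB97M-V/def2-TZVP puts the gas-phase reaction energy about 9 kcal/mol lower than B3LYP-D3(BJ)/def2-SVP does.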